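A: Look at `C1CC1[S@:2]([S:7][CH3:4])=[O:6]`. S2 carries the cyclopropyl ring and O6, and it is bonded to S7. S7 carries the methyl carbon C4, and C4 bears H4.

B: So H4, C4, S7, S2 and O6 make a chain of five atoms, with H4 at one end and O6 at the other. What change is drawn along that chain?

A: The step as drawn is `C1CC1[S@:2]([S:7][CH3:4])=[O:6]>>[CH2:4]=[S:7].C1CC1[S:2][OH:6]`.

B: Which bonds does it touch?

A: H4-O6 forms. H4-C4 and S7-S2 break. C4-S7 rises to a double bond, and S2-O6 drops to a single bond.

B: And what leaves?

A: C4 and S7 leave as `[CH2:4]=[S:7]`. S2 keeps the cyclopropyl ring and O6 in `[OH:6][S:2]C1CC1`, where O6 now bears the former H4.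

A: As drawn, from left to right, this step is a syn elimination of a thiosulfinate over five centres, giving a thiocarbonyl compound and a sulfenic acid.

B: Where was the geometry found?

A: The saddle point and the minima on both sides were optimised at B3LYP-D3(BJ)/def2-SVP, in the gas phase. Every other level in this discussion is a single point on those geometries.

B: Then three questions. How high is the barrier at the geometry's own level, what does the overall step cost, and what number does each other level give?

A: The setting, unless another is named: electronic energy, B3LYP-D3(BJ)/def2-SVP, the gas phase, with a barrier measured from the reactant at its lowest located minimum. For the saddle point, the calculation arrives at a barrier of 19.1 kcal/mol above the reactant at its lowest located minimum, in electronic energy at B3LYP-D3(BJ)/def2-SVP in the gas phase. The overall step comes with a reaction energy that comes to 22.8 kcal/mol between the separate, relaxed molecules of the two sides, in electronic energy at B3LYP-D3(BJ)/def2-SVP in the gas phase.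

B: Take M06-2X/def2-TZVP next. What barrier does it give for this saddle point?

A: That single point yields a barrier of 28.2 kcal/mol above the reactant at its lowest located minimum, in electronic energy at M06-2X/def2-TZVP//B3LYP-D3(BJ)/def2-SVP in the gas phase. For the two sides, it yields a reaction energy that comes to 25.6 kcal/mol between the separate, relaxed molecules of the two sides, in electronic energy at M06-2X/def2-TZVP//B3LYP-D3(BJ)/def2-SVP in the gas phase.

B: What is the shift against the geometry's own level?

A: From B3LYP-D3(BJ)/def2-SVP to M06-2X/def2-TZVP//B3LYP-D3(BJ)/def2-SVP the barrier, counted from the reactant at its lowest located minimum, rises by 9.1 kcal/mol; both barriers are in electronic energy in the gas phase.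

B: That leaves ωB97X-D/6-311+G(d,p). What are its two numbers?

A: Its single point yields a barrier of 25.3 kcal/mol above the reactant at its lowest located minimum, in electronic energy at ωB97X-D/6-311+G(d,p)//B3LYP-D3(BJ)/def2-SVP in the gas phase. The two sides stand at a reaction energy that comes to 17.5 kcal/mol between the separate, relaxed molecules of the two sides, in electronic energy at ωB97X-D/6-311+G(d,p)//B3LYP-D3(BJ)/def2-SVP in the gas phase.

B: And its shift?

A: From B3LYP-D3(BJ)/def2-SVP to ωB97X-D/6-311+G(d,p)//B3LYP-D3(BJ)/def2-SVP the barrier, counted from the reactant at its lowest located minimum, rises by 6.2 kcal/mol; both barriers are in electronic energy in the gas phase.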